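`c1ccc(-[n:5]2[n:4][n:8][c:2](-c3ccncc3)[n:7]2)cc1`

A phenyl group sits on N5 and a pyridyl group sits on C2. The ring that carries them has five atoms, four of them nitrogen. N4 and N8 stand next to each other in it, with N7 on the other side between N5 and C2. The step as drawn runs `c1ccc(-[n:5]2[n:4][n:8][c:2](-c3ccncc3)[n:7]2)cc1>>c1ccc([N-:5][N+:7]#[C:2]c2ccncc2)cc1.[N:4]#[N:8]`.

The step drawn here, read from left to right, is a loss of dinitrogen from a 2,5-disubstituted tetrazole to a nitrile imine.

Two bonds break in the drawing, C2-N8 and N5-N4, and N4 leaves with N8 as dinitrogen.

How high should the barrier be? The forecaster reasoned that the main cost would be the loss of the ring's stabilisation and the creation of the dipole. It expected the phenyl group and the pyridyl group to lower the barrier only in part. The forecaster judged the barrier from that balance and named a single figure for it.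

Which ring bond should go first? The forecaster thought N5-N4 the weaker ring bond. It reasoned that the phenyl group would help by accepting charge at N5. C2-N8 should be reinforced by conjugation with the pyridyl group. N5-N4 should therefore lengthen first, and C2-N8 should then give way in the same motion.

What should the saddle point look like? Dinitrogen and the dipole should be largely formed there in an uphill step, so the transition state should lie late. The forecaster expected no intermediate, and it pictured one concerted stage.

Now to the calculation. Unless something else is named, an energy here is an electronic energy at B3LYP-D3(BJ)/def2-SVP in the gas phase, and a barrier is counted from the minimum at the reactant end of the path. Bond orders are Wiberg bond orders in the IAO basis.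

How do N5-N4 and C2-N8 stand on the climb? At 26% of the stretch of the path in which the bonds change the electronic energy at B3LYP-D3(BJ)/def2-SVP in the gas phase is 26.3 kcal/mol above the minimum at the reactant end of the path, with C2-N8 at 1.39 Å (bond order 1.13), N5-N4 at 1.88 Å (0.65).

Do the two breaking bonds change together or one after the other? The blind forecast that N5-N4 would change before C2-N8 along the path holds: along the path N5-N4 changes before C2-N8. N5-N4 is half changed at 27% of the stretch of the path in which the bonds change, and C2-N8 is half changed at 58% of that stretch.

Where does the transition state lie? The transition state lies at 63% of that stretch. The blind forecast that the transition state would be late holds: judged by how far the bond changes have come, the transition state is late.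

How high is that saddle point? The calculation finds a barrier of 38.6 kcal/mol in electronic energy above the minimum at the reactant end of the path at B3LYP-D3(BJ)/def2-SVP in the gas phase. Beside it stands a barrier of 47.6 kcal/mol in electronic energy above the minimum at the reactant end of the path at ωB97M-V/def2-TZVP//B3LYP-D3(BJ)/def2-SVP in the gas phase. The blind forecast of 42.0 kcal/mol for the barrier in electronic energy above the minimum at the reactant end of the path at B3LYP-D3(BJ)/def2-SVP in the gas phase came out 3.4 kcal/mol too high.

Beyond the saddle point the bonds to read are again C2-N8 and N5-N4. At 76% of the stretch of the path in which the bonds change the electronic energy at B3LYP-D3(BJ)/def2-SVP in the gas phase is 35.5 kcal/mol above the minimum at the reactant end of the path, with C2-N8 at 2.05 Å (bond order 0.24), N5-N4 at 2.35 Å (0.15).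

The point at 76% of that stretch is not the path's end: its energy stands 17.1 kcal/mol above the minimum at the product end of the path. The whole step carries an 18.4 kcal/mol reaction energy in electronic energy between the minima at the two ends of the path at B3LYP-D3(BJ)/def2-SVP in the gas phase.

And the shape of the path as a whole? The blind forecast that the path would run in one stage does not hold: the path runs in two stages through a single transition state, with no minimum between them.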